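The question: what barrier and what reaction energy does this step have at each of six levels of theory, with the structures kept as optimised at one of them?

In `CC(C)/[N:2]=[CH:1]/[C:6](C)=[C:9](C)[CH3:7]>>CC(C)[NH:2]/[CH:1]=[C:6](/C)[C:9](C)=[CH2:7]`, N2 on the left carries an isopropyl group and is double-bonded to C1, which carries one hydrogen and is joined to C6. C6 carries a methyl group and is double-bonded to C9. C9 carries two methyl groups, and one of them, C7, holds H7. On the right the former H7 stands on N2, and C7 is a methylene end on C9.

As drawn, from left to right, this step is a [1,5] sigmatropic shift of hydrogen from a methyl group, cis to the imine carbon and facing the lone pair of nitrogen, to the nitrogen of a 1-azadiene, giving a dienamine.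

H7-N2 forms and H7-C7 breaks in the same step. C1-N2 drops to a single bond, C9-C6 drops to a single bond, C6-C1 rises to a double bond and C7-C9 rises to a double bond.

The saddle point and the minima on both sides were optimised at B3LYP-D3(BJ)/def2-SVP in gas phase, and each other level is a single point on those structures. Three questions are open. How high is the saddle point at the geometry's own level? What reaction energy belongs to the step there? How far from those values do the other levels lie?

Energies are given in electronic energy at B3LYP-D3(BJ)/def2-SVP in the gas phase and a barrier is counted from the reactant at its lowest located minimum, unless something else is named. The calculation gives a 27.1 kcal/mol barrier above the reactant at its lowest located minimum, in electronic energy at B3LYP-D3(BJ)/def2-SVP in the gas phase. The two ends of the path are separated by a reaction energy of 4.5 kcal/mol between the reactant and the product, each at its lowest located minimum, in electronic energy at B3LYP-D3(BJ)/def2-SVP in the gas phase.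

Now the single points on those geometries, one functional after another. On the same geometries the first level yields a 28.2 kcal/mol barrier above the reactant at its lowest located minimum, in electronic energy at B3LYP/def2-SVP//B3LYP-D3(BJ)/def2-SVP in the gas phase. Beside it stands a reaction energy of 5.6 kcal/mol between the reactant and the product, each at its lowest located minimum, in electronic energy at B3LYP/def2-SVP//B3LYP-D3(BJ)/def2-SVP in the gas phase.

What comes next on the same geometries? The step carries a 25.4 kcal/mol barrier above the reactant at its lowest located minimum, in electronic energy at PBE0-D3(BJ)/def2-SVP//B3LYP-D3(BJ)/def2-SVP in the gas phase, and the two ends are separated by a reaction energy of 4.2 kcal/mol between the reactant and the product, each at its lowest located minimum, in electronic energy at PBE0-D3(BJ)/def2-SVP//B3LYP-D3(BJ)/def2-SVP in the gas phase. In electronic energy in the gas phase, the change from B3LYP-D3(BJ)/def2-SVP to PBE0-D3(BJ)/def2-SVP//B3LYP-D3(BJ)/def2-SVP lowers the barrier, counted from the reactant at its lowest located minimum, by 1.7 kcal/mol.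

Then the basis set changes and the functional stays. Here the step carries a 27.3 kcal/mol barrier above the reactant at its lowest located minimum, in electronic energy at PBE0-D3(BJ)/def2-TZVP//B3LYP-D3(BJ)/def2-SVP in the gas phase. The two ends are separated by a reaction energy of 4.6 kcal/mol between the reactant and the product, each at its lowest located minimum, in electronic energy at PBE0-D3(BJ)/def2-TZVP//B3LYP-D3(BJ)/def2-SVP in the gas phase. In electronic energy in the gas phase, the change from B3LYP-D3(BJ)/def2-SVP to PBE0-D3(BJ)/def2-TZVP//B3LYP-D3(BJ)/def2-SVP moves the barrier, counted from the reactant at its lowest located minimum, by 0.2 kcal/mol: the two values count as about the same.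

The next functional returns to the basis set of the geometry's own level. On the same geometries the step carries a 28.3 kcal/mol barrier above the reactant at its lowest located minimum, in electronic energy at ωB97X-D/def2-SVP//B3LYP-D3(BJ)/def2-SVP in the gas phase. With it comes a reaction energy of 3.9 kcal/mol between the reactant and the product, each at its lowest located minimum, in electronic energy at ωB97X-D/def2-SVP//B3LYP-D3(BJ)/def2-SVP in the gas phase. In electronic energy in the gas phase, the change from B3LYP-D3(BJ)/def2-SVP to ωB97X-D/def2-SVP//B3LYP-D3(BJ)/def2-SVP raises the barrier, counted from the reactant at its lowest located minimum, by 1.2 kcal/mol.

The remaining level differs from the geometry's own in functional and in basis set. The step carries a 32.5 kcal/mol barrier above the reactant at its lowest located minimum, in electronic energy at M06-2X/6-31G(d)//B3LYP-D3(BJ)/def2-SVP in the gas phase. The two ends are separated by a reaction energy of 7.1 kcal/mol between the reactant and the product, each at its lowest located minimum, in electronic energy at M06-2X/6-31G(d)//B3LYP-D3(BJ)/def2-SVP in the gas phase. In electronic energy in the gas phase, the change from B3LYP-D3(BJ)/def2-SVP to M06-2X/6-31G(d)//B3LYP-D3(BJ)/def2-SVP raises the barrier, counted from the reactant at its lowest located minimum, by 5.4 kcal/mol.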